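The four-membered lactam `CC1(C)NC(=O)[C@@H]1N` falls apart into an enamine and isocyanic acid: `C[C:8]1(C)[NH:7][C:2](=O)[C@@H:4]1N>>C[C:8](C)=[CH:4]N.O=[C:2]=[NH:7]`. How high is the barrier above the reactant, and which of the two breaking bonds, C4-C2 or C8-N7, is further along at the transition state?
The RGD1 data set gives the saddle point and the energies: electronic energies at B3LYP-D3/TZVP in the gas phase, each side as the set optimised it, each molecule on its own. Ours, on the set's geometries, are the bond orders (Wiberg, IAO basis) and the IAO charges, at B3LYP-D3(BJ)/def2-SVP. The set assigned the saddle point to this reaction with a trained classifier, and it reports no path followed from it at a DFT level.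

The drawn structures fix the bookkeeping. In the reactant, C8, N7, C2 and C4 make up the lactam ring; C8 bears two methyl groups, C4 bears an amino group, and C2 is the carbonyl carbon. In the products C4-C2 breaks and C8-N7 breaks, while C8-C4 rises to a double bond and N7-C2 rises to a double bond. The reacting atoms therefore form a ring of four atoms at the saddle point.

What has to be decided is how unequally the two cleavages share the work. The forecaster reasoned that the amino group on C4 would take up positive charge as an iminium-like fragment. It reasoned that the matching negative charge would spread over the carbonyl group and N7. C4-C2 was therefore expected to be largely broken at the saddle point, and C8-N7 was expected to be only slightly stretched. The forecaster thought the two methyl groups on C8 gave no strong push to C8-N7. The barrier was expected to be eased by the amino group, yet the forecaster judged that a charge-separated four-membered arrangement would remain costly.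

The optimised saddle point has C4-C2 at 1.75 Å and C8-N7 at 2.38 Å at the transition state. For the carbon-carbon distance, the forecast of 2.20 Å for C4-C2 was 0.45 Å too long. The forecast of 1.85 Å for C8-N7 was 0.53 Å too short. The bond orders tell how far each cleavage has come: C4-C2 has made 34% of its change in bond order, and C8-N7 has made 86% of its change in bond order. At the transition state, C4-C2 is less advanced than C8-N7.

On the energy side the calculation finds a barrier above the reactant that comes to 39.1 kcal/mol. As to its height, the blind forecast of 47.0 kcal/mol for the barrier was 7.9 kcal/mol too high. The fragmentation carries a 4.7 kcal/mol reaction energy. The way back has a reverse barrier of 34.4 kcal/mol above the separate products.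

The answer: a barrier of 39.1 kcal/mol above the reactant at B3LYP-D3/TZVP; C8-N7 further along than C4-C2 at the transition state.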